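Which bonds have to be made and broken in the step `Br[C:6]#[N+:8][O-:2].CC(=O)[C:9]1=[CH:3]C(=O)C=CC1=O>>CC(=O)[C@:9]12C(=O)C=CC(=O)[C@H:3]1[C:6](Br)=[N:8][O:2]2`, and what barrier does it carry? The step drawn here, read from left to right, is a 1,3-dipolar cycloaddition of a nitrile oxide to an alkene.

Two bonds have to be made, C6-C3 and O2-C9, and none is broken outright. C6-N8 drops to a double bond, and C3-C9 drops to a single bond. N8 and O2 are joined on both sides of the arrow.

The nitrile oxide here is bromonitrile oxide, `[O-:2][N+:8]#[C:6]Br`. Its atoms form an unbranched chain: bromine on C6, C6 triply bonded to N8, and N8 bonded to O2. N8 carries the formal positive charge and O2 the formal negative charge. The alkene is `CC(=O)[C:9]1=[CH:3]C(=O)C=CC1=O`, an acetyl-substituted benzoquinone: a six-membered ring with two carbonyl groups at opposite ring positions and two ring double bonds. The reacting double bond joins C3 and C9. C9 bears the acetyl group and is bonded to one ring carbonyl carbon. C3 bears a hydrogen and is bonded to the other ring carbonyl carbon. The second ring double bond joins two unlabelled carbons, each with one hydrogen, and it is still there in the product. The carbon end of the nitrile oxide, C6, goes to C3, and its oxygen end, O2, goes to C9.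

New in the product `CC(=O)[C@@:9]12[O:2][N:8]=[C:6](Br)[C@@H:3]1C(=O)C=CC2=O` is a five-membered ring of O2, N8, C6, C3 and C9, fused to the six-membered ring through C3 and C9. C6 now bears bromine and a double bond to N8, both formal charges are gone, and C9 holds O2 beside its acetyl group.

Electronic energies in the gas phase, barriers from the complex of the two partners; both levels on geometries from B3LYP-D3(BJ)/def2-SVP. Counted from the separated molecules this step's barrier at B3LYP/def2-SVP is 7.7 kcal/mol: the two first bind to a complex 2.1 kcal/mol below them, and it is from that complex that the climb to the saddle point starts; so the barriers here count from it. Keep basis-set superposition in mind: with a double-zeta basis, partners that sit close use each other's basis functions, so the complex and the saddle point both come out a few kcal/mol too low relative to the separated molecules. Between B3LYP/def2-SVP and B3LYP-D3(BJ)/def2-SVP this step's barrier moves by -2.1 kcal/mol: from 9.8 kcal/mol to 7.7 kcal/mol. Its class, 1,474 steps computed alike, has a median of -2.3 kcal/mol for that change, with eight of ten from -3.4 kcal/mol to -1.2 kcal/mol: this step lies inside that span. For a next step of this class computed alike: add the class's median to the barrier at B3LYP/def2-SVP and allow for 1.1 kcal/mol: in eight of ten or more of these steps the sum lay that near the barrier at B3LYP-D3(BJ)/def2-SVP. For this step the sum is 7.5 kcal/mol and the barrier at B3LYP-D3(BJ)/def2-SVP 7.7 kcal/mol: 0.2 kcal/mol apart, within the allowance; with nothing added the two barriers lie 2.1 kcal/mol apart; this step is itself among the 1,474 steps counted.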